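Notes for later: start at the reactant end of the path, where every bond is still as drawn, and read the whole step off this line: `Clc1cccc([C:8]2=[CH:6][C@H:3]3[CH:11]=[CH:5][C@@H:10]2[CH2:1][CH2:2]3)c1>>Clc1cccc(-[c:8]2[cH:6][cH:3][cH:11][cH:5][cH:10]2)c1.[CH2:1]=[CH2:2]`. As drawn, from left to right, this step is a retro-Diels-Alder loss of an alkene from a bicyclooctadiene to an arene.

Take the reactant atom by atom. C3 and C10 are the two bridgeheads, each carrying one hydrogen, and three two-atom bridges run between them. One bridge is C6-C8, a double bond, with C6 attached to C3 and C8 attached to C10. The second is C5-C11, also a double bond, with C11 attached to C3 and C5 attached to C10. The third is C1-C2, a saturated bridge of two methylene groups, with C2 attached to C3 and C1 attached to C10.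

Now the groups. C8 carries the one substituent on the bicyclic frame, a chlorophenyl group, with the chlorine meta to the bond that joins this ring to C8. C5, C6 and C11 each carry one hydrogen, and C1 and C2 carry two each. The aryl group therefore stands on a doubly bonded carbon that is directly bonded to bridgehead C10. C8 reaches the other bridgehead, C3, only through C6. The atoms bonded to C3 carry hydrogens and no other group. The chlorine sits out on the aryl ring, away from every bond that changes.

Next, what has to happen to the bonds. Two bonds break, one at each bridgehead: C3-C2 and C10-C1. No bond forms between atoms that were apart in the reactant; every other change is a change of order in a bond already there. C1-C2 rises to a double bond, and those two methylene ends leave as the alkene. C3-C6, C3-C11, C8-C10 and C10-C5, all drawn single in the reactant, gain double-bond character. C6-C8 and C5-C11, drawn double in the reactant, become ring bonds of the arene. Walking round C8, C6, C3, C11, C5 and C10 gives the ring of six carbons in the product, and the chlorophenyl group stays on C8, now as the second ring of a pair of linked arene rings.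

Counted from the minimum at the reactant end of the path, the energies are electronic, at B3LYP-D3(BJ)/def2-SVP in the gas phase; how far a bond has come is measured by the share made of its change in Wiberg bond order from end to end of the path. 29.4 kcal/mol up to the saddle point, -5.2 kcal/mol from end to end of the path. At the saddle point C3-C2 measures 2.11 Å (bond order 0.47) and C10-C1 measures 2.09 Å (bond order 0.49). The 43 steps of its class, computed alike, have a median of 50% for how far the two breaking bonds have come at the saddle point, and eight of ten lie between 49% and 50%; here it is 50% on the mean: this step lies at the upper edge of that span. These steps split at their median reaction energy, -10.3 kcal/mol: the more downhill half has its saddle points at a median of 49%, the other half at 50%: in this class the two halves do not part clearly; this step is of the less downhill half. Three classes, computed alike and ordered by their median reaction energies, each with that median and, behind it, the median of how far the bonds have come at its saddle points: 165 steps of the kind a Curtius rearrangement: -47.7 kcal/mol, 35%; this step's own class, 43 steps: -10.3 kcal/mol, 50%; 90 steps of the kind a retro-Diels-Alder loss of an alkyne from a 7-oxanorbornadiene to a furan: +11.2 kcal/mol, 60%. At the more reliable ωB97M-V/def2-TZVP the median reaction energy for the Curtius rearrangement would be about -56 kcal/mol in place of -47.7 kcal/mol.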